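To see which bonds have to be made and broken, start from the drawing: `COC(=O)[C:1]([C:4](C(OC)OC)=[CH2:6])=[N+:3]=[N-:5]>>COC(=O)[C:1]1=[C:4](C(OC)OC)[CH2:6][N:5]=[N:3]1`. The new bond is C6-N5: it forms between the outer nitrogen of the diazo group and the methylene end of the alkene. C6-C4 drops to a single bond. C4-C1 rises to a double bond. So the carbon-carbon double bond moves along the chain by one position.

Now read the reactant atom by atom. C1 carries the ester group, the diazo nitrogens and C4. N3 is the inner nitrogen, drawn with a formal plus charge, and N5 is the outer one, drawn with a formal minus charge. C4 carries the dimethoxymethyl group, a carbon with two methoxy groups and one hydrogen, and it is joined to the methylene carbon C6. The chain C6, C4, C1, N3, N5 is open, and its two ends are C6 and N5. Join those ends and a ring closes: five-membered, with three carbons and two nitrogens.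

The product is drawn with no formal charges. The carbon-nitrogen bond at C1 is double in the reactant and single in the ring. N3-N5 is drawn double on both sides. C6 ends up as a saturated ring carbon with its two hydrogens, bound to C4 and N5. The ester group and the dimethoxymethyl group stay on C1 and C4, which are now the two ends of the ring double bond. No atom enters or leaves, so reactant and product are isomers. How high is the saddle point on the way from the open chain to the ring?

Energies are electronic, at B3LYP-D3(BJ)/def2-SVP; the barrier is counted from the minimum at the reactant end of the path; each number in a solvent rests on single points at the gas-phase geometries and is set against the gas phase; 0.5 kcal/mol or less counts as about the same. For closing this ring the calculation finds a barrier of 28.5 kcal/mol in the gas phase. The conductor-like model lowers the barrier by 0.8 kcal/mol in acetonitrile and lowers it by 0.5 kcal/mol in toluene: the second counts as about the same as in the gas phase. SMD lowers the barrier by 1.6 kcal/mol in acetonitrile and lowers it by 1.0 kcal/mol in toluene. Between the conductor-like model and SMD the barrier differs most for acetonitrile: by 0.8 kcal/mol, SMD's being the lower. Charges are IAO charges. The labelled atoms as drawn are the diazo carbon C1, the two diazo nitrogens N3 and N5, the alkene carbon C4 and the methylene end C6, and at them C6-N5 forms, C6-C4 drops to a single bond, C4-C1 rises to a double bond and N3-N5 is drawn double on both sides. Signs aside, the labelled atoms bear 0.22 e less charge at the transition state than at the reactant end of the path. In every 100 steps computed alike whose labelled atoms bear over 0.10 e less charge, signs aside, at the transition state, acetonitrile in the conductor-like model lowers the barrier in 31, raises it in 33 and leaves it about the same in 36: this step belongs to the 31 with the lower barrier; in SMD acetonitrile lowers this step's barrier.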